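At the reactant end of the path the molecule is an open chain of six carbons, and the whole step as drawn is `O=[C:6]=[CH:3]/[CH:8]=[C:4](/F)[CH:1]=[CH2:9]>>O=[C:6]1[CH2:9][CH:1]=[C:4](F)[CH:8]=[CH:3]1`. The step drawn here, read from left to right, is a six-electron ring closure of a dienylketene to a cyclohexa-2,4-dienone.

Walk the chain from the oxygen end. C6 carries the oxygen through a double bond and has a second double bond to C3. C3 is singly bonded to C8, C8 is doubly bonded to C4, and C4 bears the fluorine. C4 is singly bonded to C1, and C1 is doubly bonded to C9, the methylene end. C1, C3 and C8 each carry one hydrogen on both sides of the arrow, C9 carries two, and no hydrogen moves.

The drawn product is a six-membered ring. The two ends of the chain, C6 and C9, are joined there, so the chain closes on itself. C6-C9 forms, and it is the one new bond; nothing breaks. The rest is a reshuffling of double bonds around the ring. C3-C8 rises to a double bond, and so does C4-C1. C6-C3 drops to a single bond, C8-C4 drops to a single bond, and C1-C9 drops to a single bond. The open chain has three carbon-carbon double bonds and the ring has two. The oxygen stays on C6 and the fluorine stays on C4.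

That is what the drawing tells a synthetic chemist. The path has to tell the rest, so the conventions come now. The level is B3LYP-D3(BJ)/def2-SVP in the gas phase and the energies are given in electronic energy, unless something else is named; a barrier is counted from the minimum at the reactant end of the path. Bond orders are Wiberg bond orders in the IAO basis.

Take C6 and C9 as the atoms to watch. 24% into the stretch of the path in which the bonds change, the electronic energy at B3LYP-D3(BJ)/def2-SVP in the gas phase stands at 7.1 kcal/mol above the minimum at the reactant end of the path; C6-C9 is 2.37 Å long (bond order 0.16).

Where on the path does the top of the climb lie? The transition state lies at 38% of the stretch of the path in which the bonds change. The climb to that point comes out as an 8.4 kcal/mol barrier in electronic energy above the minimum at the reactant end of the path at B3LYP-D3(BJ)/def2-SVP in the gas phase. Beside it stands a 12.3 kcal/mol barrier in electronic energy above the minimum at the reactant end of the path at ωB97M-V/def2-TZVP//B3LYP-D3(BJ)/def2-SVP in the gas phase.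

How far have the bond changes come at the top? Judged by how far the bond changes have come, the transition state is early. In how many stages do the bonds change? Along the path the bonds change in one stage. At which point of the path does C6-C9 pass the middle of its change? C6-C9 is half changed at 53% of the stretch of the path in which the bonds change.

Now C6 and C9 once more, at the close of the stretch. 100% into the stretch of the path in which the bonds change, the electronic energy at B3LYP-D3(BJ)/def2-SVP in the gas phase stands at 22.7 kcal/mol below the minimum at the reactant end of the path; C6-C9 is 1.63 Å long (bond order 0.92). The point at 100% of that stretch is not the path's end: its energy stands 6.6 kcal/mol above the minimum at the product end of the path. The step has a reaction energy of -29.3 kcal/mol in electronic energy between the minima at the two ends of the path at B3LYP-D3(BJ)/def2-SVP in the gas phase.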